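The 3-chlorophenyl member: `Clc1cccc(/[CH:9]=[S+:6]/[O-:8])c1.C[C:5]#[C:4]CC#N>>C[C:5]1=[C:4](CC#N)[C@@H:9](c2cccc(Cl)c2)[S:6][O:8]1`

The isopropyl member: `CC(C)/[CH:9]=[S+:6]/[O-:8].C[C:5]#[C:4]CC#N>>CC(C)[C@@H:9]1[S:6][O:8][C:5](C)=[C:4]1CC#N`

The two reactions drawn here belong to one class: read from left to right, each is a 1,3-dipolar cycloaddition of a sulfine (a thiocarbonyl oxide) to an alkyne.

Both reactions share the alkyne, in which C4 and C5 are joined by a triple bond. C5 carries a methyl group; C4 carries a methylene group that ends in a cyano group, and this cyano group takes no part in the bond changes as drawn. Both also share the reacting core of the sulfine: C9 is double-bonded to S6, and S6 bears O8, with a formal positive charge on S6 and a formal negative charge on O8. C9 carries one hydrogen and one further group. Two new bonds form in each reaction: C9-C4 and O8-C5. In the same step C9-S6 drops to a single bond and C4-C5 drops to a double bond. No bond is drawn as breaking. The one group that is changed stands on C9, an atom that gains a bond: in the 3-chlorophenyl member it is a benzene ring joined to C9, with chlorine meta to that junction; in the isopropyl member it is a saturated carbon bearing two methyl groups and one hydrogen. Each product is a neutral five-membered ring of C9, S6, O8, C5 and C4. Its ring double bond lies between C4 and C5, and C9 is a stereocentre carrying hydrogen and the changed group.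

No structure is optimised anew for either level: the geometries are those of B3LYP-D3(BJ)/def2-SVP; every barrier below is an electronic energy in the gas phase; two barriers that lie 1.0 kcal/mol or less apart count as too close to call; for either member a barrier is the height above the separated molecules. For the 3-chlorophenyl member the barrier at M06-2X/def2-TZVP is 18.9 kcal/mol, for the isopropyl member it is 21.9 kcal/mol, a gap of 3.0 kcal/mol with the 3-chlorophenyl member as the lower. The barriers at ωB97M-V/def2-TZVP are 17.7 kcal/mol for the 3-chlorophenyl member and 21.3 kcal/mol for the isopropyl member: the 3-chlorophenyl member has the lower barrier, by 3.6 kcal/mol. Set against M06-2X/def2-TZVP, ωB97M-V/def2-TZVP moves the 3-chlorophenyl member's barrier by -1.2 kcal/mol and the isopropyl member's by -0.6 kcal/mol; taken as the isopropyl member's barrier less the 3-chlorophenyl member's, the gap is +3.0 kcal/mol at M06-2X/def2-TZVP and +3.6 kcal/mol at ωB97M-V/def2-TZVP, a move of 0.6 kcal/mol. Taking the counted pairs of the class together, 585 pairs of 474 reactions, the median size of a barrier's move is 0.6 kcal/mol, that of a gap's move 0.2 kcal/mol; 0.5 kcal/mol or less is the move of eight gaps in ten; counted over the 272 pairs whose gap is called at M06-2X/def2-TZVP: the same order at ωB97M-V/def2-TZVP in 263, the other order in none, too close to call in 9; this pair is one of those counted. Where a further pair of the class comes in, carry the gap over from M06-2X/def2-TZVP to ωB97M-V/def2-TZVP unchanged and allow 0.5 kcal/mol, which covers eight cases of ten; a barrier by itself moves by 0.6 kcal/mol in the median, at least twice as far as a gap (0.2 kcal/mol); the 0.5 kcal/mol comes from the spread of the gaps' moves and says nothing of the error of either level. For this pair the gap's move is 0.6 kcal/mol: beyond the 0.5 kcal/mol that covers eight cases of ten; and the order stands: the lower barrier is the 3-chlorophenyl member's at M06-2X/def2-TZVP and at ωB97M-V/def2-TZVP.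

How often such an estimate holds was counted on some computed cases of the class; for further cases it may hold less often.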